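`C[C:5](C)=[C:8](O)/[CH:7]=[C:6](/C)O`

The open chain as drawn has two methyl groups on C5, and C5 is double-bonded to C8. C8 carries a hydroxy group and is joined by a single bond to C7, a carbon with one hydrogen. C7 is double-bonded to C6, which carries a methyl group and a second hydroxy group. The four carbons C5, C8, C7 and C6 therefore make up two double bonds joined through a single bond, with a hydroxy group on each of C8 and C6 as drawn, and neither C5 nor C6 bears a hydrogen. The reaction as drawn is `C[C:5](C)=[C:8](O)/[CH:7]=[C:6](/C)O>>C[C:5]1(C)[C:8](O)=[CH:7][C:6]1(C)O`.

Comparing the two sides, C6-C5 is the new bond. C8-C5 drops to a single bond, C8-C7 rises to a double bond, and C6-C7 drops to a single bond. The product is drawn with a ring of four carbons. The hydroxy group on C8 stays on a double-bonded carbon, while the one on C6 now stands on a saturated carbon next to C5.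

From these structures the forecaster assumed that conjugation of the two hydroxy groups would stabilise the open form. The forecaster reasoned that closure should be uphill, since the hydroxy group on C6 would lose that conjugation and a four-membered ring would have to form. The forecaster concluded that such an uphill step should have a late transition state resembling the product. The lost conjugation should also push the barrier up, and so should the joining of two fully substituted carbons. The forecaster pictured one concerted motion through a single saddle point, and it expected a path without an intermediate.

Now for the calculation. For the energies that come next, unless something else is named, an energy here is an electronic energy at B3LYP-D3(BJ)/def2-SVP in the gas phase, and a barrier is counted from the minimum at the reactant end of the path. By bond order is meant the Wiberg bond order in the IAO basis. The overall form of the path can be stated at once: the blind forecast that the path would run in one stage holds: the path has a single stage.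

Along that path, the thing to look at is the distance between the two carbons of the new bond. In the calculation, at 26% of the stretch of the path in which the bonds change the electronic energy at B3LYP-D3(BJ)/def2-SVP in the gas phase is 43.3 kcal/mol above the minimum at the reactant end of the path, with C6-C5 at 2.47 Å (bond order 0.23). Where on this stretch does the saddle point lie? The transition state comes at 47% of the stretch of the path in which the bonds change. The climb to that saddle point comes out as a 46.7 kcal/mol barrier in electronic energy above the minimum at the reactant end of the path at B3LYP-D3(BJ)/def2-SVP in the gas phase. Beside it stands a 48.9 kcal/mol barrier in electronic energy above the minimum at the reactant end of the path at ωB97M-V/def2-TZVP//B3LYP-D3(BJ)/def2-SVP in the gas phase. On the height of the saddle point, the blind forecast of 43.0 kcal/mol for the barrier in electronic energy above the minimum at the reactant end of the path at B3LYP-D3(BJ)/def2-SVP in the gas phase came out 3.7 kcal/mol too low. The blind forecast that the transition state would be late does not hold: judged by how far the bond changes have come, the transition state is central.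

How far along the stretch does the new bond reach the midpoint of its own change? C6-C5 reaches half of its change at 51% of the stretch of the path in which the bonds change. Past the saddle point, the same pair of carbons remains the thing to look at. Next on the path, at 99% of the stretch of the path in which the bonds change the electronic energy at B3LYP-D3(BJ)/def2-SVP in the gas phase is 28.4 kcal/mol above the minimum at the reactant end of the path, with C6-C5 at 1.76 Å (bond order 0.84). At 99% of that stretch the path is not yet at its end: the energy there lies 18.8 kcal/mol above the minimum at the product end of the path. The calculation assigns the step a 9.6 kcal/mol reaction energy in electronic energy between the minima at the two ends of the path at B3LYP-D3(BJ)/def2-SVP in the gas phase.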